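`Cc1nc(C)c(-c2c[c:3]([c:5](-[c:8]3[cH:6]cc(CC(O)=O)c[c:4]3[Cl:1])[cH:2]c2)[Cl:7])nc1C(=O)N`

I start with the bond C8-C5, the part that moves. It ties one benzene ring to another. Here is the molecule: `Cc1nc(C)c(-c2c[c:3]([c:5](-[c:8]3[cH:6]cc(CC(O)=O)c[c:4]3[Cl:1])[cH:2]c2)[Cl:7])nc1C(=O)N`. One ring carries an acetic acid arm opposite C8. The other carries a pyrazine ring opposite C5, and that pyrazine bears two methyl groups and an amide. The step is the passage of two joined aromatic rings through a common plane. I take all my numbers from a single calculation. OrbMol v2 (a neural network potential) supplied both energies and geometries. Next to the axis, C6 bears a hydrogen, C4 bears a chlorine, C2 bears a hydrogen and C3 bears a chlorine.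

The forecaster saw rings that each carried one chlorine and one hydrogen beside the bond, a modest load for a biaryl. It reasoned that the rings began far out of one plane, with the chlorines pushed to opposite sides by their size and their mutual electrostatic repulsion, while weak overlap across the bond held the twist a little short of perpendicular. It took the passage that kept the chlorines apart as the favourable one, free of any contact between them. It priced the two identical chlorine-against-hydrogen contacts after relief from opened angles at the ring junction, a stretched central bond and chlorines bent out of the plane. Regained overlap offset part of that cost, it judged, but the strain of the flat form still dominated. It set aside the acid arm, the pyrazine ring and the amide as too remote to matter beyond small electronic effects, and it summed these terms into its barrier.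

Now I walk the path myself. In the flat form C4 lines up with C2, and C6 with C3. I check the ring planes first. In the form it leaves the angle between the two ring planes is about 75°, at the saddle point 0°, in the form it reaches about 70°. On the twist at the start the forecaster gave 68°, which is about 7° too narrow. I turn to the dihedral next. The torsion C4-C8-C5-C3 measures 180° at the saddle point. Then I read the bond itself. C8-C5 is 1.49 Å in the form it leaves, 1.51 Å at the saddle point and 1.49 Å in the form it reaches. I look at the junction angle. In the form it leaves the angle C4-C8-C5 is 122°, at the saddle point 127°, in the form it reaches 122°. I take the contacts, one side at a time. At the transition state, where C4 meets C2, Cl1···H2 is down to 2.18 Å. Where C6 passes C3, H6···Cl7 closes to 2.18 Å in the transition structure. I note where the energies come from. The potential imitates ωB97M-V with def2-TZVPD. Now I read them. The measure is gas-phase electronic energy, from the first minimum. The path crosses a saddle point 18.6 kcal/mol above the start. The barrier rests on a single starting conformer. The guess for the barrier, 10.5 kcal/mol, proved 8.1 kcal/mol too low. The end minus the start is 0.8 kcal/mol, too little to call one the lower. That leaves the other way through. The passage with C4 facing C3 was not computed.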